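Read the groups on the reacting atoms straight off the drawing: `C[C:2](O)=[O:8].N[CH:1]=[CH2:5]>>C[C:2]1(O)[O:8][CH2:5][CH:1]1N`. The steps classed with this one are steps that start from two molecules, taken from a public data set and computed anew; they share one pattern of bonds with it: a carbon-carbon bond forms, a carbon-oxygen bond forms, a carbon-carbon double bond becomes a single bond and a carbon-oxygen double bond becomes a single bond. Membership goes by the changing bonds and by which of them share an atom, not by what else the molecules bear; the largest member has 10 non-hydrogen atoms.

Start with the acid. You have acetic acid, and its reacting atoms are the carboxyl carbon C2 and the carbonyl oxygen O8; C2 also carries a methyl group and a hydroxyl group. And the partner? It is vinylamine, a two-carbon alkene with the double bond C1-C5. C1 bears the amino group and one hydrogen, which puts the nitrogen directly on a reacting atom, while C5 is a methylene end with two hydrogens. Which bonds change? Look across the two molecules. The new bond C2-C1 forms between the carboxyl carbon and the carbon that bears the amino group, and the new bond O8-C5 forms between the carbonyl oxygen and the methylene end. C1-C5 drops to a single bond, and C2-O8 drops to a single bond. What is new in the product? You get a four-membered ring of one oxygen and three carbons. C2 now holds the methyl and hydroxyl groups along with its two ring bonds, C1 holds the amino group and a hydrogen, and O8 is the ring oxygen.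

Both barriers are electronic energies in the gas phase, counted from the separated molecules, on geometries from B3LYP-D3(BJ)/def2-SVP. From M06-2X/def2-TZVP to ωB97M-V/def2-TZVP this step's barrier goes from 67.1 kcal/mol to 66.1 kcal/mol: by -1.0 kcal/mol. Of its class 193 steps are computed alike: for them that move has a median of -1.5 kcal/mol, and eight of ten lie between -2.3 kcal/mol and -0.9 kcal/mol: this step lies inside that span. The barrier at ωB97M-V/def2-TZVP of a next step computed alike is estimated by its barrier at M06-2X/def2-TZVP with the class's median added, give or take 0.8 kcal/mol: of the steps counted, eight of ten or more bear that out. If nothing is added, this step's barrier at M06-2X/def2-TZVP is 1.0 kcal/mol off the one at ωB97M-V/def2-TZVP; with the median added the sum reads 65.6 kcal/mol and misses by 0.5 kcal/mol: within the allowance. This step is one of the 193 steps counted.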